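How far does the barrier of this step depend on the calculation, and what do I allow for on the next step like it?

Let us start with the groups at the reacting atoms, reading them from the reaction as drawn: `COC(=O)[N-:5]/[N+:1](C)=[N:4]/C.C/[CH:9]=[CH:7]\C>>COC(=O)[N:5]1[N:1](C)[N:4](C)[C@H:9](C)[C@@H:7]1C`.

The step drawn here, read from left to right, is a 1,3-dipolar cycloaddition of an azimine to an alkene.

The azimine `COC(=O)[N-:5]/[N+:1](C)=[N:4]/C` is an open chain of three nitrogens. N5 at one end carries a methoxycarbonyl group and a formal negative charge. N1 in the middle carries a methyl group and a formal positive charge. N4 at the other end carries a methyl group and is drawn with a double bond to N1, and N1-N5 is drawn as a single bond.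

The alkene `C/[CH:9]=[CH:7]\C` is a butene. C9 and C7 are joined by a double bond, each bears one hydrogen and one methyl group, and the two methyl groups are drawn cis across that double bond. The two ends of the nitrogen chain carry different groups, with the carbonyl carbon attached to N5 and a methyl group on N4, and the two alkene carbons carry the same pair of groups.

Two bonds form in this step: the new bond N4-C9 joins one end of the chain to one alkene carbon, and the new bond N5-C7 joins the other end to the other alkene carbon. N4-N1 drops to a single bond, and C9-C7 drops to a single bond.

The product `COC(=O)[N:5]1[C@@H:7](C)[C@@H:9](C)[N:4](C)[N:1]1C` is new in its five-membered ring of N5, N1, N4, C9 and C7, drawn with single bonds throughout and with both formal charges gone. N5 now bears the methoxycarbonyl group, N1 and C7; N1 bears its methyl group, N5 and N4; N4 bears its methyl group, N1 and C9. C9 and C7 are now stereocentres, each bearing a hydrogen and a methyl group.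

Gas phase, electronic energies, barriers from the separated molecules; the geometries come from B3LYP-D3(BJ)/def2-SVP. This step's barrier is 4.1 kcal/mol at B3LYP-D3(BJ)/def2-SVP and 9.9 kcal/mol at B3LYP-D3(BJ)/def2-TZVP: it moves by +5.8 kcal/mol. Its class, 154 steps computed alike, has a median of +6.4 kcal/mol for that change, with eight of ten from +4.5 kcal/mol to +7.8 kcal/mol: this step lies inside that span. The barrier at B3LYP-D3(BJ)/def2-SVP with the class's median added came within 1.9 kcal/mol of the barrier at B3LYP-D3(BJ)/def2-TZVP in eight of ten or more of these steps: allow for as much on a next step of the class. Held against this step: the sum, 10.5 kcal/mol, lies 0.6 kcal/mol from the barrier at B3LYP-D3(BJ)/def2-TZVP, 9.9 kcal/mol: inside the allowance.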